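Four bonds have to change in `[BH3-:1][NH3+:5].Fc1ccccc1[N:3]=[CH2:2]>>[BH2:1][NH2:5].Fc1ccccc1[NH:3][CH3:2]`: H5-N3 and H1-C2 form, H5-N5 and B1-H1 break. The step drawn here, read from left to right, is a transfer of two hydrogens from an amine borane to an imine. H1 starts on boron B1 and ends on carbon C2 of the imine; H5 starts on nitrogen N5 and ends on the imine nitrogen N3. Both hydrogens leave the same amine borane, one from each of its two heavy atoms, and both arrive on the same imine, one at each end of its double bond. The C2-N3 bond of the imine drops to a single bond. N3 carries the aromatic ring, which has fluorine on the carbon next to the one bonded to N3. The ring takes part in none of the four bonds. The amine borane is drawn with a negative formal charge on B1 and a positive one on N5; on the right of the reaction both formal charges are gone, and B1 and N5 stay joined.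

The level is B3LYP-D3(BJ)/def2-SVP in the gas phase and the energies are given in electronic energy, unless something else is named; a barrier is counted from the complex of the two partners. Bond orders are Wiberg bond orders in the IAO basis. The hydrogens H5 and H1 are the atoms to look at. 3% into the stretch of the path in which the bonds change, the electronic energy at B3LYP-D3(BJ)/def2-SVP in the gas phase stands at 6.9 kcal/mol above the complex of the two partners; H5-N3 is 1.76 Å long (bond order 0.11), H1-C2 is 2.00 Å long (0.08), H5-N5 is 1.05 Å long (0.78), B1-H1 is 1.23 Å long (0.88).

Where does the transition state lie on this path? The transition state lies at 44% of the stretch of the path in which the bonds change. The climb to it amounts to a 12.6 kcal/mol barrier in electronic energy above the complex of the two partners at B3LYP-D3(BJ)/def2-SVP in the gas phase. The same saddle point carries an 18.0 kcal/mol barrier in electronic energy above the complex of the two partners at ωB97M-V/def2-TZVP//B3LYP-D3(BJ)/def2-SVP in the gas phase. How far have the four changing bonds moved at that point? The four forming and breaking bonds have made 35% of their change in bond order at the transition state, on average: by that measure (under 40% early, over 60% late) it is early; where it lies on the way, in per cent of the stretch, is another measure. Which has come further there, H1-C2 or H5-N3? At the transition state, H1-C2 is further along than H5-N3. How do the two bonds at H1, B1-H1 and H1-C2, stand against each other? At the transition state, B1-H1 and H1-C2 are about equally far along. Do the two bonds at H5 change together or one after the other? Along the path H5-N3 and H5-N5 change together.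

The bonds to look at next are H5-N5 and B1-H1, the two that break. 49% into the stretch of the path in which the bonds change, the electronic energy at B3LYP-D3(BJ)/def2-SVP in the gas phase stands at 11.6 kcal/mol above the complex of the two partners; H5-N3 is 1.39 Å long (bond order 0.39), H1-C2 is 1.34 Å long (0.52), H5-N5 is 1.23 Å long (0.51), B1-H1 is 1.44 Å long (0.42). The point at 49% of that stretch is not the path's end: its energy stands 41.5 kcal/mol above the minimum at the product end of the path. The step has a -29.9 kcal/mol reaction energy in electronic energy between the minima at the two ends of the path at B3LYP-D3(BJ)/def2-SVP in the gas phase.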